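The bonds to be made and broken among the labelled atoms can be read from the reaction as drawn: `O=[N+]([O-])c1cccc([C:10]([CH:6]=[C:9]=[O:3])=[O:5])c1.C[C:1](C(F)(F)F)=[O:2]>>C[C@:1]1(C(F)(F)F)[O:5][C:10](c2cccc([N+](=O)[O-])c2)=[CH:6][C:9](=[O:3])[O:2]1`. As drawn, from left to right, this step is a [4+2] cycloaddition of an alpha-oxoketene with a carbonyl compound to a 1,3-dioxin-4-one.

One partner, `O=[N+]([O-])c1cccc([C:10]([CH:6]=[C:9]=[O:3])=[O:5])c1`, carries a chain of three carbons: C10, C6 and C9. C10 is a ketone carbon, double-bonded to O5, and it bears a phenyl ring on which a nitro group stands meta to C10. C6 bears one hydrogen and is joined by a double bond to C9, and C9 is double-bonded in turn to O3; C6, C9 and O3 are the ketene unit. The other partner, `C[C:1](C(F)(F)F)=[O:2]`, is a ketone as well: its carbonyl carbon C1 is double-bonded to O2 and carries a methyl group and a trifluoromethyl group.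

Two bonds form, and each joins one partner to the other. O5-C1 links the oxygen of the ketone carbon C10 to the carbonyl carbon of the partner, and C9-O2 links the ketene carbon C9 to the partner's oxygen. No bond breaks as drawn. C1-O2 drops to a single bond. O5-C10 drops to a single bond, and so does C6-C9, while C10-C6 rises to a double bond.

The product, `C[C@@:1]1(C(F)(F)F)[O:2][C:9](=[O:3])[CH:6]=[C:10](c2cccc([N+](=O)[O-])c2)[O:5]1`, holds a new six-membered ring of C1, O5, C10, C6, C9 and O2. C1 now bears two ring oxygens beside its methyl and trifluoromethyl groups and is drawn with one defined configuration. C10 keeps the nitrophenyl ring, and C9 is the carbonyl carbon of a cyclic ester, with O3 outside the ring.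

Geometries from B3LYP-D3(BJ)/def2-SVP; on them electronic energies in the gas phase, barriers from the complex of the two partners. From the separated molecules this step's barrier at B3LYP-D3(BJ)/def2-SVP reads -2.1 kcal/mol: the minus sign means that the saddle point lies below them; they first bind to a complex 10.9 kcal/mol below them, and from that complex the barriers here are counted. The depth of the complex is no sharp number here: in a double-zeta basis close partners borrow each other's basis functions, and that lowers both the complex and the transition state by a few kcal/mol against the separated molecules. The barrier of this step: 8.8 kcal/mol at B3LYP-D3(BJ)/def2-SVP; 12.2 kcal/mol at ωB97M-V/def2-TZVP; the move, +3.4 kcal/mol. Among the 248 steps of its class computed alike the median move is +3.2 kcal/mol; between +2.1 kcal/mol and +3.8 kcal/mol lie eight of ten: this step lies inside that span. What to allow for on a next step of this class computed alike: 1.1 kcal/mol around the barrier at B3LYP-D3(BJ)/def2-SVP with the class's median added, as in eight of ten or more of these steps. For this step the sum is 12.0 kcal/mol and the barrier at ωB97M-V/def2-TZVP 12.2 kcal/mol: 0.2 kcal/mol apart, within the allowance; taken as it is, the barrier at B3LYP-D3(BJ)/def2-SVP misses that at ωB97M-V/def2-TZVP by 3.4 kcal/mol; this step is itself among the 248 steps counted.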